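At the reactant end of the path, before any bond has started to change, every atom still has the neighbours it has on the left of this reaction: `Br[C:9]#[N+:4][O-:1].C[C:5]1=[CH:8]CCC1=O>>C[C@@:5]12C(=O)CC[C@@H:8]1[C:9](Br)=[N:4][O:1]2`. The step drawn here, read from left to right, is a 1,3-dipolar cycloaddition of a nitrile oxide to an alkene.

The nitrile oxide is `[O-:1][N+:4]#[C:9]Br`. Its carbon, C9, carries a bromine atom and is joined to N4 by a triple bond. N4 has a formal positive charge and is joined to O1, which has a formal negative charge and no other neighbour. The alkene is `C[C:5]1=[CH:8]CCC1=O`, a five-membered ring ketone whose ring double bond runs between C5 and C8. C5 bears a methyl group, is bonded directly to the ketone carbon and carries no hydrogen. C8 bears one hydrogen and is bonded to a ring methylene group; a further methylene group links that one to the ketone carbon.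

In the step, C9-C8 forms, joining the carbon of the nitrile oxide to the alkene carbon that bears the hydrogen. O1-C5 forms as well, joining the oxygen of the nitrile oxide to the alkene carbon that bears the methyl group. C9-N4 drops to a double bond, and C8-C5 drops to a single bond. No bond breaks outright.

The product is `C[C@:5]12[O:1][N:4]=[C:9](Br)[C@H:8]1CCC2=O`, and the formal charges on N4 and O1 are gone from it. A new five-membered ring, made up of C5, C8, C9, N4 and O1, shares one bond, the one between C5 and C8, with the original five-membered ketone ring. C9 keeps its bromine and has a double bond to N4 within the new ring. C5 now carries the methyl group, O1, the ketone carbon and C8, while C8 carries its hydrogen, the ring methylene group, C5 and C9. Both are stereocentres as drawn. The ketone group and the methyl group are drawn alike on both sides of the reaction. At the saddle point the reacting atoms form a ring of five atoms.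

How far a bond has come means the share that it has made of its change in Wiberg bond order between the path's two ends; energies are electronic, at B3LYP-D3(BJ)/def2-SVP, in the gas phase, counted from the complex of the two partners. This step's barrier is 10.4 kcal/mol and its reaction energy -39.6 kcal/mol. The saddle point in numbers: C9-C8 2.22 Å (bond order 0.28) and O1-C5 2.48 Å (bond order 0.15). There the two forming bonds have come 22% of their way on the mean; in its class, 1,461 steps computed alike, the median is 26% and eight of ten lie between 21% and 31%: this step lies at the lower edge of that span, within a point of its end. Halved at the median of their reaction energies, -34.6 kcal/mol, these steps show a median of 24% at the saddle points of the more downhill half and of 29% in the other half: in this class the bonds have come less far at the saddle points of the more downhill steps; this step is of the more downhill half. Its class beside two others computed alike, in the order of their median reaction energies; each gives that median and the median of how far the bonds have come at the saddle points: this step's class, 1,461 steps: -34.6 kcal/mol, 26%; a four-electron ring opening of a 2H-oxete, 209 steps: -27.6 kcal/mol, 48%; an azide-tetrazole ring closure, 382 steps: +0.9 kcal/mol, 36%. Eight of ten or more of the steps of this step's class keep within 5 points of its median; allow for as much on a next step of the class; less far the more downhill that next step is. For steps of this kind the more reliable ωB97M-V/def2-TZVP puts the reaction energy about 10 kcal/mol lower than B3LYP-D3(BJ)/def2-SVP does, which would make it about -50 kcal/mol for this step. At ωB97M-V/def2-TZVP the median reaction energy for this step's class would be about -45 kcal/mol in place of -34.6 kcal/mol. At ωB97M-V/def2-TZVP the median reaction energy for the azide-tetrazole ring closure would be about -5 kcal/mol in place of +0.9 kcal/mol, so over half of the steps counted for it are downhill, not uphill.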